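The ring of `COC(OC)[C@@:4]1(C)[CH2:2][C:8](=O)[O:5]1` has four members: C4, C2, C8 and O5. C4 carries a methyl group and a dimethoxymethyl group, and it is bonded in the ring to O5 and C2. C2 is a methylene group between C4 and C8. C8 is the carbonyl carbon of the lactone and is bonded to the ring oxygen O5.

The step is `COC(OC)[C@@:4]1(C)[CH2:2][C:8](=O)[O:5]1>>COC(OC)[C:4](C)=[O:5].O=[C:8]=[CH2:2]`. Two ring bonds break: C2-C4 and O5-C8. The ring falls apart into two molecules, the ketone `COC(OC)[C:4](C)=[O:5]`, which keeps both substituents on C4, and ketene, `[CH2:2]=[C:8]=O`. C4-O5 rises to a double bond, and C2-C8 rises to a double bond.

The saddle point of this step and the minima on both sides were optimised at B3LYP-D3(BJ)/def2-SVP. Every other level here is a single point on those geometries. That leaves open questions. How high is the barrier at the level of the geometry? What do the other levels give for this saddle point? And what separates the two sides of the step at each level?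

Start with the barrier. What follows is electronic energy at B3LYP-D3(BJ)/def2-SVP in the gas phase wherever nothing else is named, with each barrier counted from the reactant at its lowest located minimum. For the opening of this ring the calculation arrives at a barrier of 53.0 kcal/mol in electronic energy above the reactant at its lowest located minimum at B3LYP-D3(BJ)/def2-SVP in the gas phase. A change of basis set comes next, and on those geometries the result is a barrier of 49.9 kcal/mol in electronic energy above the reactant at its lowest located minimum at B3LYP-D3(BJ)/def2-TZVP//B3LYP-D3(BJ)/def2-SVP in the gas phase. A change of functional comes last, and for this saddle point it gives a barrier of 57.7 kcal/mol in electronic energy above the reactant at its lowest located minimum at ωB97M-V/def2-TZVP//B3LYP-D3(BJ)/def2-SVP in the gas phase.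

Now the two sides of the step, with the ketone and ketene apart from each other. The optimised structures have a reaction energy in electronic energy between the separate, relaxed molecules of the two sides at B3LYP-D3(BJ)/def2-SVP in the gas phase that comes to 32.9 kcal/mol. With the change of basis set, on the same geometries, the result is a reaction energy in electronic energy between the separate, relaxed molecules of the two sides at B3LYP-D3(BJ)/def2-TZVP//B3LYP-D3(BJ)/def2-SVP in the gas phase that comes to 25.7 kcal/mol. The last level has a reaction energy in electronic energy between the separate, relaxed molecules of the two sides at ωB97M-V/def2-TZVP//B3LYP-D3(BJ)/def2-SVP in the gas phase that comes to 32.9 kcal/mol.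

How far does each barrier lie from the one at the level of the geometry? Taking the change of basis set again, in electronic energy in the gas phase, the change from B3LYP-D3(BJ)/def2-SVP to B3LYP-D3(BJ)/def2-TZVP//B3LYP-D3(BJ)/def2-SVP lowers the barrier, counted from the reactant at its lowest located minimum, by 3.1 kcal/mol. For the last level, in electronic energy in the gas phase, the change from B3LYP-D3(BJ)/def2-SVP to ωB97M-V/def2-TZVP//B3LYP-D3(BJ)/def2-SVP raises the barrier, counted from the reactant at its lowest located minimum, by 4.7 kcal/mol.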